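`C=C[N:7]=[N+:6]=[N-:4].FC(F)C[C:2]#[CH:1]>>C=C[n:7]1[n:6][n:4][cH:1][c:2]1CC(F)F`

`C=CC[N:7]=[N+:6]=[N-:4].FC(F)C[C:2]#[CH:1]>>C=CC[n:7]1[n:6][n:4][cH:1][c:2]1CC(F)F`

The two reactions drawn here belong to one class: read from left to right, each is a 1,3-dipolar cycloaddition of an azide to an alkyne.

The single change between the two structures is the group on N7: a vinyl group in the vinyl member, an allyl group in the allyl member. Each azide is a chain of three nitrogen atoms, N7, N6 and N4, with N7 carrying that group and N4 as the terminal nitrogen. In the vinyl member the carbon-carbon double bond of the group is attached directly to N7; in the allyl member a methylene carbon stands between N7 and that double bond. The partner of both azides is one terminal alkyne: C1 carries a hydrogen, C2 carries a difluoroethyl group, and C1 and C2 are joined by the triple bond. In both members two bonds form, N7-C2 and N4-C1, and no bond breaks as drawn. N7 gains a bond, so the varied group stands directly on a reacting atom. Each product is a triazole, a five-membered ring of N7, N6, N4, C1 and C2, with the varied group on N7, the difluoroethyl group on the neighbouring C2 and the hydrogen on C1. The double bond of the vinyl or allyl group stands unchanged in the product.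

The energies at both levels rest on the geometries optimised at B3LYP-D3(BJ)/def2-SVP; which barrier is the lower is said only for gaps over 1.0 kcal/mol; the numbers compared are electronic energies in the gas phase; for either member a barrier is the height above the separated molecules. At M06-2X/def2-TZVP, the vinyl member has a barrier of 22.8 kcal/mol and the allyl member one of 21.1 kcal/mol; the allyl member's is the lower by 1.7 kcal/mol. At ωB97M-V/def2-TZVP one finds a barrier of 20.3 kcal/mol for the vinyl member and of 18.7 kcal/mol for the allyl member, a gap of 1.6 kcal/mol with the allyl member as the lower. Between M06-2X/def2-TZVP and ωB97M-V/def2-TZVP the two barriers move by -2.5 kcal/mol (the vinyl member) and -2.4 kcal/mol (the allyl member); with its sign, as the allyl member's barrier less the vinyl member's, the gap reads -1.7 kcal/mol and then -1.6 kcal/mol: a move of 0.1 kcal/mol. Among 697 counted pairs that 504 reactions of the class form, a single barrier moves by a median of 2.6 kcal/mol, the gap of a pair by a median of 0.1 kcal/mol, signs left aside; eight of ten gaps stay within 0.3 kcal/mol; where the gap is called at M06-2X/def2-TZVP, in 364 pairs, the order holds at ωB97M-V/def2-TZVP in 344, turns in none and is too close to call in 20; this pair is among those counted. With a further pair of the class in view, what the gap is at M06-2X/def2-TZVP serves as the estimate at ωB97M-V/def2-TZVP, and eight of ten stay within 0.3 kcal/mol of that; a barrier by itself moves by 2.6 kcal/mol in the median, at least twice as far as a gap (0.1 kcal/mol); these numbers leave aside how near either level comes to the truth. The gap of this pair moves by 0.1 kcal/mol, which lies within the 0.3 kcal/mol that covers eight cases of ten; the order of the two holds, with the allyl member the lower at M06-2X/def2-TZVP as at ωB97M-V/def2-TZVP.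

How often such an estimate holds was counted on some computed cases of the class; for further cases it may hold less often.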